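`F[C:6](F)(F)[S@+:9]([CH2-:5])[CH2:1][CH3:2]`

Let us look first at what sits on S9. It carries a formal positive charge and three carbon groups: the trifluoromethyl group through C6, the methylene C5 with its formal negative charge, and an ethyl group through C1, whose terminal carbon C2 holds H2. We write the step on the board as drawn: `F[C:6](F)(F)[S@+:9]([CH2-:5])[CH2:1][CH3:2]>>F[C:6](F)(F)[S:9][CH3:5].[CH2:1]=[CH2:2]`.

As drawn, from left to right, this step is an alpha',beta elimination of a free sulfonium ylide over five centres, the ylide carbon taking the beta hydrogen, giving an alkene and a sulfide.

Reading across the arrow, H2-C5 is a new bond, H2-C2 and C1-S9 are lost, and C2-C1 rises to a double bond. C5 ends as a methyl group on the neutral sulfide `CSC(F)(F)F`, and C1 and C2 leave as `C=C`.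

How high should this climb be? The forecaster reasoned that the trifluoromethyl group would stabilise the ylide carbon and make it a weaker proton acceptor. It reasoned that the same group would make the departing sulfide readier to accept electron density. Those two effects were expected to pull in opposite directions on the barrier. The forecaster judged both bonds being broken to be reasonably strong and expected the motion to be concerted.

And where should the step end? The forecaster reasoned that losing the charge separation would be a large driving force. It expected further help from the new carbon-carbon pi bond and the new carbon-hydrogen bond in two closed-shell neutral products. It expected a downhill step even with the trifluoromethyl group lowering the energy of the ylide.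

Now we fix our convention: the level is ωB97M-V/def2-TZVP//B3LYP-D3(BJ)/def2-SVP in the gas phase and the energies are given in electronic energy, unless something else is named; a barrier is counted from the reactant at its lowest located minimum. The calculation finds a barrier of 21.9 kcal/mol in electronic energy above the reactant at its lowest located minimum at ωB97M-V/def2-TZVP//B3LYP-D3(BJ)/def2-SVP in the gas phase. On the height of this climb, the blind forecast of 22.0 kcal/mol for the barrier in electronic energy above the reactant at its lowest located minimum at ωB97M-V/def2-TZVP//B3LYP-D3(BJ)/def2-SVP in the gas phase was 0.1 kcal/mol too high, which counts as a hit.

Let us walk through the kinds of energy. With zero-point energy we have a barrier of 19.6 kcal/mol in electronic energy with zero-point energy above the reactant at its lowest located minimum at ωB97M-V/def2-TZVP//B3LYP-D3(BJ)/def2-SVP in the gas phase. Enthalpy brings a barrier of 19.0 kcal/mol in enthalpy above the reactant at its lowest located minimum at ωB97M-V/def2-TZVP//B3LYP-D3(BJ)/def2-SVP in the gas phase. Free energy gives a barrier of 20.4 kcal/mol in free energy (harmonic, 1 atm) above the reactant at its lowest located minimum at ωB97M-V/def2-TZVP//B3LYP-D3(BJ)/def2-SVP in the gas phase.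

In the treatment of low modes after Grimme, each vibration's entropy lies between that of a harmonic oscillator and that of a free rotor, the softer the vibration the closer to the rotor, while zero-point energy and enthalpy stay harmonic. That treatment gives a barrier of 20.3 kcal/mol in free energy (low modes after Grimme, 1 atm) above the reactant at its lowest located minimum at ωB97M-V/def2-TZVP//B3LYP-D3(BJ)/def2-SVP in the gas phase.

Next we change the standard state. The harmonic route now stands at a barrier of 20.4 kcal/mol in free energy (harmonic, 1 M) above the reactant at its lowest located minimum at ωB97M-V/def2-TZVP//B3LYP-D3(BJ)/def2-SVP in the gas phase. The Grimme route stands at a barrier of 20.3 kcal/mol in free energy (low modes after Grimme, 1 M) above the reactant at its lowest located minimum at ωB97M-V/def2-TZVP//B3LYP-D3(BJ)/def2-SVP in the gas phase.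

Where does the count begin? Another starting point on the path gives a barrier of 20.9 kcal/mol in electronic energy above the minimum at the reactant end of the path at ωB97M-V/def2-TZVP//B3LYP-D3(BJ)/def2-SVP in the gas phase.

Now we turn to where the step leads. The path has a reaction energy in electronic energy between the minima at the two ends of the path at ωB97M-V/def2-TZVP//B3LYP-D3(BJ)/def2-SVP in the gas phase that comes to -31.0 kcal/mol. We also have a reaction energy in electronic energy between the minima at the two ends of the path at B3LYP-D3(BJ)/def2-SVP in the gas phase that comes to -34.4 kcal/mol. The products give a reaction energy in electronic energy between the separate, relaxed molecules of the two sides at ωB97M-V/def2-TZVP//B3LYP-D3(BJ)/def2-SVP in the gas phase that comes to -27.7 kcal/mol. The blind forecast of -38.0 kcal/mol for the reaction energy in electronic energy between the separate, relaxed molecules of the two sides at ωB97M-V/def2-TZVP//B3LYP-D3(BJ)/def2-SVP in the gas phase was 10.3 kcal/mol too low.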